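Which bonds have to be made and broken in `C[C:4](=[O:7])[C@H:9](C1OCCO1)[SiH:3](C)C>>C/[C:4]([O:7][SiH:3](C)C)=[CH:9]\C1OCCO1`? As drawn, from left to right, this step is a 1,3-shift of a silyl group from carbon to oxygen. You read the answer off the labels: Si3-O7 forms and Si3-C9 breaks, with Si3 passing from C9 to O7. What is the molecule on the left? It is a ketone in which C4 carries a methyl group, a double bond to O7 and a single bond to C9. And what sits at C9? You find four partners there: C4, Si3, one hydrogen and a carbon of a dioxolane ring, and the drawing gives this centre a defined configuration. Si3 carries one hydrogen and two methyl groups. Now look at the ring on its own. It has five members, three carbons and two oxygens, and the carbon that joins it to the chain stands between the two oxygens. What is the molecule on the right? It is a silyl enol ether. C4-O7 drops to a single bond, and C9-C4 rises to a double bond. O7 links C4 to Si3, and C9 has three partners: C4, one hydrogen and the ring carbon. A reaction energy is the difference between the reactant and the product, each at its lowest located minimum; all energies are electronic energies in the gas phase; both levels are run on one set of geometries, from B3LYP-D3(BJ)/def2-SVP. At B3LYP-D3(BJ)/def2-SVP this step's reaction energy is -3.8 kcal/mol; at B3LYP-D3(BJ)/def2-TZVP it is -6.7 kcal/mol: a shift of -2.9 kcal/mol. Over 203 counted steps of this class, the median shift is -2.5 kcal/mol and eight of ten fall between -3.3 kcal/mol and -1.8 kcal/mol; this step is among those counted and lies inside that span. For a further step of this class, take 2.5 kcal/mol off its reaction energy at B3LYP-D3(BJ)/def2-SVP to estimate the one at B3LYP-D3(BJ)/def2-TZVP; the margin is 0.8 kcal/mol, that span's farthest reach from its median; the margin is on the shift between the two levels alone, not on how accurate either level is. On this step: -3.8 kcal/mol less 2.5 kcal/mol gives -6.3 kcal/mol, against -6.7 kcal/mol at B3LYP-D3(BJ)/def2-TZVP; 0.4 kcal/mol apart, inside the margin.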